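Both reactions start from the same molecule, `CC#[N+][S-]`, and both bring it to a cyano group attached to an amine nitrogen that also carries a methyl group. For the ethyl member the change is drawn as `C[C:2]#[N+:9][S-:4].CCN(C)[C:3]#[N:6]>>CCN(C)[c:3]1[s:4][n:9][c:2](C)[n:6]1`. C2 and S4 are the two ends of the shared molecule; C3 and N6 are the two atoms of the cyano group. C2-N6 forms and S4-C3 forms in the same step. The product of either reaction holds a ring of five atoms. All of this is common to the pair.

One group differs: the remaining group on the amine nitrogen is ethyl in `CCN(C)[C:3]#[N:6]` and phenyl in `CN([C:3]#[N:6])c1ccccc1`. That nitrogen is bonded to C3, an atom that gains a bond. The varied group stands on that neighbour of C3, and none of its own bonds changes. Two members are all that is compared, and what follows concerns these two alone. What does the exchange of ethyl for phenyl do to the barrier? What does it do at the transition state, and to the energy of the whole step?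

Energies are given in electronic energy at ωB97M-V/def2-TZVP//B3LYP-D3(BJ)/def2-SVP in the gas phase, unless something else is named, and a barrier is counted from the separated molecules. In the calculation, from the ethyl member to the phenyl member the barrier in electronic energy above the separated molecules at ωB97M-V/def2-TZVP//B3LYP-D3(BJ)/def2-SVP in the gas phase goes up by 1.2 kcal/mol, from 5.4 kcal/mol to 6.6 kcal/mol.

The transition states come next. By bond order is meant the Wiberg bond order in the IAO basis, at B3LYP-D3(BJ)/def2-SVP. The bond to take up is S4-C3, which closes on C3, the atom bonded to the amine nitrogen. How long is it in each member, and how much of its change in bond order has it made? C2-N6 then raises the same two questions at the other atom of the cyano group, N6. The two members are about the same in the C2-N6 distance, the S4-C3 distance, the share of its change in bond order that C2-N6 has made and the share of its change in bond order that S4-C3 has made, all at the transition state.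

Within one member, which of the two new bonds has come further? At the transition state of the ethyl member, C2-N6 and S4-C3 are about equally far along, and C2-N6 and S4-C3 are about equally far along at the transition state of the phenyl member. And where on the path do these structures stand? The transition state is early in both members.

The step ends at the substituted ring in both members. Computed for the whole step, the reaction energy in electronic energy between the separate, relaxed molecules of the two sides at ωB97M-V/def2-TZVP//B3LYP-D3(BJ)/def2-SVP in the gas phase for the ethyl member, -64.9 kcal/mol, is lower than that for the phenyl member, -62.5 kcal/mol. A second computed comparison of the two barriers remains, and the barrier in electronic energy above the separated molecules at B3LYP-D3(BJ)/def2-SVP in the gas phase for the ethyl member, 1.8 kcal/mol, and that for the phenyl member, 2.5 kcal/mol, are about the same.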